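Let us put the step on the board and look at it: `CC(C)(C)/[N:3]=[C:1](\C)[N:9]=[N+:8]=[N-:4]>>CC(C)(C)[n:3]1[c:1](C)[n:9][n:8][n:4]1`. The forecaster thought that the only real work would be bending the azide arm out of its straight line and pulling the two ends of the chain together. We can read that chain straight off the drawing: N3, C1, N9, N8 and N4 in a row, with the tert-butyl group on N3 and the methyl group on C1. The new bond N3-N4 joins its two ends. The step drawn here, read from left to right, is an azide-tetrazole ring closure. The structure on the right of the arrow holds a five-membered ring of four nitrogens and one carbon.

The forecaster pictured the electrons along the chain reorganizing in one sweep as the lone pair of N3 began to engage N4. The forecaster reasoned that the tert-butyl group would stand clear of the azide arm and leave that lone pair facing it. The forecaster expected a price from that group all the same. That price, it mistakenly reasoned, should come as the ring flattened and the methyl and tert-butyl groups became eclipsed; in fact the two are already cis and eclipsed across the N3-C1 double bond of the reactant. It reasoned that the methyl group should slightly enrich N3 and help its attack on N4. The main costs should be the lost linearity of the azide and the loss of part of its internal bonding. The forecaster judged that these items would fix the height of the barrier. The forecaster expected N3-N4 to be still long at the saddle point, since the ring would be only partly closed. The forecaster reasoned that a closure releasing energy should keep the transition state from being late. It argued that the bending needed before bonding should also keep the structure from being trivially early. The forecaster concluded that the transition state would be central.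

Now we turn to the calculation, one question at a time. Unless something else is named, an energy here is an enthalpy at ωB97M-V/def2-TZVP on geometries from B3LYP-D3(BJ)/def2-SVP in the gas phase, and a barrier is counted from the minimum at the reactant end of the path. The calculation locates a structure with a single imaginary frequency of 264i cm-1. Along the path the bonds change in one stage. For the whole step we have a reaction energy in enthalpy between the minima at the two ends of the path at ωB97M-V/def2-TZVP//B3LYP-D3(BJ)/def2-SVP in the gas phase that comes to -23.4 kcal/mol. On the way across we meet a barrier in enthalpy above the minimum at the reactant end of the path at ωB97M-V/def2-TZVP//B3LYP-D3(BJ)/def2-SVP in the gas phase that comes to 11.4 kcal/mol. The blind forecast of 18.0 kcal/mol for the barrier in enthalpy above the minimum at the reactant end of the path at ωB97M-V/def2-TZVP//B3LYP-D3(BJ)/def2-SVP in the gas phase was 6.6 kcal/mol too high.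

Next we look at the new bond, where the optimised path shows N3-N4 at 1.35 Å at the product end of the path and N3-N4 at 2.22 Å at the transition state. The forecast of 2.05 Å for N3-N4 was 0.17 Å too short.

By bond order is meant the Wiberg bond order in the IAO basis, by charge the IAO charge, at B3LYP-D3(BJ)/def2-SVP. We start with the charges on the two nitrogens that meet, and here we find N3 with a charge of -0.34 e at the reactant end of the path and N3 with a charge of -0.27 e at the transition state. The partner atom has N4 with a charge of -0.14 e at the reactant end of the path and N4 with a charge of -0.09 e at the transition state. The bond between them carries an N3-N4 bond order of 0.31, and N3-N4 has covered 22% of the way to its product bond order. Along the rest of the chain the computed structure has a C1-N9 bond order of 1.08, an N3-C1 bond order of 1.78 and an N8-N4 bond order of 2.21. That leaves the question of where on the path this structure stands: the blind forecast that the transition state would be central does not hold: this is an early transition state.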